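The 3,5-difluorophenyl member is drawn as `CC[C@@:8]1(c2cc(F)cc(F)c2)[CH2:1][C:6](=O)[O:3]1>>CC[C:8](c1cc(F)cc(F)c1)=[CH2:1].O=[C:6]=[O:3]`, and the propyl member as `CCC[C@@:8]1(CC)[CH2:1][C:6](=O)[O:3]1>>CCC[C:8](CC)=[CH2:1].O=[C:6]=[O:3]`. The pair shown is made of two reactions of a single class: from left to right as drawn, a loss of carbon dioxide from a beta-lactone ([2+2] cycloreversion to an alkene) each time.

Both members have the same four-membered ring on the left-hand side: C8 is bonded to C1 and O3, and C6 is bonded to C1 and O3. C6 carries a carbonyl oxygen outside the ring, and C8 carries an ethyl group. Each left-hand side is one molecule, the beta-lactone. Each right-hand side is two molecules, an alkene and carbon dioxide.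

Reading across the arrow, C1-C6 breaks and C8-O3 breaks. These are opposite sides of the ring. C1-C8 rises to a double bond, which is the alkene, with C1 as its methylene end. O3-C6 rises to a double bond, and C6 then holds O3 and the old carbonyl oxygen as carbon dioxide. No bond appears between atoms that were unconnected on the left.

The one group that is changed sits on C8. In the 3,5-difluorophenyl member, C8 carries the 3,5-difluorophenyl group; in the propyl member, C8 carries a straight propyl chain. On the left-hand side this group is bonded directly to a ring atom whose bonds change. On the right-hand side it is bonded to the same atom, now an alkene carbon. Carbon dioxide holds no part of it.

For both members the reaction energy is taken between the separate, relaxed molecules of the two sides, right-hand side less left-hand side; what is compared throughout is the electronic reaction energy at B3LYP-D3(BJ)/def2-SVP; a difference of 1.0 kcal/mol or less is too close to call; above that, the lower reaction energy is the more negative or less positive one; the structures of reactants and products were optimised once, in the gas phase, and both media use them. Taken in the gas phase, the reaction energy is -7.7 kcal/mol in the 3,5-difluorophenyl member's case and -5.3 kcal/mol in the propyl member's, so that the 3,5-difluorophenyl member lies 2.4 kcal/mol lower. In a conductor-like polarizable continuum model of acetonitrile the 3,5-difluorophenyl member shows a reaction energy of -5.0 kcal/mol, the propyl member one of -1.8 kcal/mol: the 3,5-difluorophenyl member is lower in reaction energy by 3.2 kcal/mol. The propyl member's reaction energy less the 3,5-difluorophenyl member's equals the energy of an exchange on paper, in which the propyl member's reaction runs forwards and the 3,5-difluorophenyl member's backwards. From the gas phase to the conductor-like model of acetonitrile, +2.7 kcal/mol is the shift of the 3,5-difluorophenyl member's reaction energy and +3.5 kcal/mol that of the propyl member's; the difference reads +2.4 kcal/mol in the gas phase and +3.2 kcal/mol in the conductor-like model of acetonitrile and so changes by 0.8 kcal/mol. For 196 pairs from 106 reactions of the class, the median shift of a reaction energy is 2.7 kcal/mol in size, the median change of a difference 0.6 kcal/mol; eight in ten differences change by 1.0 kcal/mol or less; 140 pairs can be ranked in the gas phase, and in the conductor-like model of acetonitrile the ranking is unchanged in 120, reversed in none and lost, as too close, in 20; this pair is part of that count. If the pair is a new one of this class, the difference in the gas phase serves as the estimate in the conductor-like model of acetonitrile, to within 1.0 kcal/mol eight times out of ten; in 120 of the 140 ranked pairs the lower member stays the same; one reaction energy alone shifts by 2.7 kcal/mol in the median, at least double the 0.6 kcal/mol of a difference; the accuracy of the continuum model is not what these counts test. For this pair the rule is off by 0.8 kcal/mol, a miss within the 1.0 kcal/mol that covers eight pairs in ten; in the gas phase as in the conductor-like model of acetonitrile, the lower reaction energy belongs to the 3,5-difluorophenyl member.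

How often such an estimate holds was counted on some computed cases of the class; for further cases it may hold less often.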